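The ring of atoms in which the bonds change is the place to begin, and the reaction as drawn supplies it: `CS/[CH:4]=[CH:1]/[CH:8]=[CH2:7].Fc1cccc([CH:9]=[O:6])c1>>CS[C@@H:4]1[CH:1]=[CH:8][CH2:7][O:6][C@H:9]1c1cccc(F)c1`. The step drawn here, read from left to right, is a hetero-Diels-Alder reaction of a diene with a heterodienophile. On the left stand two separate molecules. The chain of the diene runs C4, C1, C8, C7, with a methylsulfanyl group on C4 and a methylene end at C7. The aldehyde carries a fluorophenyl group on C9, and C9 is double-bonded to O6.

Two bonds form: C4-C9 joins the two molecules, and C7-O6 closes the ring. C1-C8 rises to a double bond. C4-C1 drops to a single bond, C8-C7 drops to a single bond, and C9-O6 drops to a single bond. The product is a six-membered ring containing O6, with the methylsulfanyl group on C4 and the fluorophenyl group on C9.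

At the saddle point the reacting atoms form a ring of six atoms, and the transition state is exo. That saddle point and the minima on both sides were optimised at B3LYP-D3(BJ)/def2-SVP, and every other level in this discussion is a single point on those geometries. What does each of the other levels do to the barrier of this one step? How high does the barrier stand at each? And what reaction energy does each give? The concern here is how the number differs from level to level; which level is right stays open. The setting, unless another is named: electronic energy, B3LYP-D3(BJ)/def2-SVP, the gas phase, with a barrier measured from the separated molecules.

The shifts come first, one level at a time, and the two levels that share a name stand at the head. Set against B3LYP-D3(BJ)/def2-SVP, M06-2X/6-31G(d)//B3LYP-D3(BJ)/def2-SVP raises the barrier, counted from the separated molecules, by 2.0 kcal/mol; both barriers are in electronic energy in the gas phase. With the other basis set of that pair, set against B3LYP-D3(BJ)/def2-SVP, M06-2X/def2-TZVP//B3LYP-D3(BJ)/def2-SVP raises the barrier, counted from the separated molecules, by 5.3 kcal/mol; both barriers are in electronic energy in the gas phase. Keeping that basis set and changing the functional, set against B3LYP-D3(BJ)/def2-SVP, PBE0-D3(BJ)/def2-TZVP//B3LYP-D3(BJ)/def2-SVP raises the barrier, counted from the separated molecules, by 1.5 kcal/mol; both barriers are in electronic energy in the gas phase. The remaining level keeps that basis set again, and for it, set against B3LYP-D3(BJ)/def2-SVP, ωB97X-D/def2-TZVP//B3LYP-D3(BJ)/def2-SVP raises the barrier, counted from the separated molecules, by 8.6 kcal/mol; both barriers are in electronic energy in the gas phase.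

Now the barriers themselves, in the same order, beginning from the level of the geometry. In the calculation, keeping the structures of the saddle point and of the minima on both sides as B3LYP-D3(BJ)/def2-SVP gave them, the barrier in electronic energy above the separated molecules in the gas phase is 19.5 kcal/mol at B3LYP-D3(BJ)/def2-SVP, 21.5 kcal/mol at M06-2X/6-31G(d), 24.8 kcal/mol at M06-2X/def2-TZVP, 21.0 kcal/mol at PBE0-D3(BJ)/def2-TZVP and 28.1 kcal/mol at ωB97X-D/def2-TZVP.

The two ends of the step remain to be compared, in the same order of levels. The calculation places the product side at a reaction energy of -21.2 kcal/mol between the separate, relaxed molecules of the two sides, in electronic energy at B3LYP-D3(BJ)/def2-SVP in the gas phase. Next in the sequence stands a reaction energy of -28.6 kcal/mol between the separate, relaxed molecules of the two sides, in electronic energy at M06-2X/6-31G(d)//B3LYP-D3(BJ)/def2-SVP in the gas phase. The third entry is a reaction energy of -22.1 kcal/mol between the separate, relaxed molecules of the two sides, in electronic energy at M06-2X/def2-TZVP//B3LYP-D3(BJ)/def2-SVP in the gas phase. The fourth is a reaction energy of -22.9 kcal/mol between the separate, relaxed molecules of the two sides, in electronic energy at PBE0-D3(BJ)/def2-TZVP//B3LYP-D3(BJ)/def2-SVP in the gas phase. The sequence closes with a reaction energy of -19.7 kcal/mol between the separate, relaxed molecules of the two sides, in electronic energy at ωB97X-D/def2-TZVP//B3LYP-D3(BJ)/def2-SVP in the gas phase.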